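`CCOC(=O)[C:10]1=[CH:9][CH2:7][S:2](=O)(=O)[CH2:1][CH:5]=[C:3]1C>>CCOC(=O)/[C:10]([CH:9]=[CH2:7])=[C:3](\C)[CH:5]=[CH2:1].O=[S:2]=O`

`CCC(=O)[C:10]1=[CH:9][CH2:7][S:2](=O)(=O)[CH2:1][CH:5]=[C:3]1C>>CCC(=O)/[C:10]([CH:9]=[CH2:7])=[C:3](\C)[CH:5]=[CH2:1].O=[S:2]=O`

The pair shown is made of two reactions of a single class: each time, from left to right as drawn, a cheletropic loss of sulfur dioxide from a 2,7-dihydrothiepine 1,1-dioxide to a hexa-1,3,5-triene whose middle double bond is cis along the chain.

Both reactions share one framework of atoms and one set of bond changes. On the left-hand side of each stands a single molecule, a seven-membered ring of S2, C1, C5, C3, C10, C9 and C7, in which S2 bears two oxygen atoms, C3 bears a methyl group, and double bonds join C3 to C5 and C9 to C10. On the right-hand side stand two molecules: sulfur dioxide, which holds S2, and an open chain of six carbon atoms in the order C7, C9, C10, C3, C5, C1. C7-S2 and C1-S2 break. C7-C9, C10-C3 and C5-C1 each rise to a double bond; C9-C10 and C3-C5 each drop to a single bond.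

The one group that is changed stands on C10, on both sides of each reaction. In the ethoxycarbonyl member the carbonyl carbon attached to C10 carries an ethoxy group; in the propanoyl member that carbonyl carbon carries an ethyl group. C10 is itself an atom whose bonds change, in C9-C10 and C10-C3, and the group sits directly on it on the left-hand side and on the right-hand side alike. On the left-hand side, C9 and C7 lie between C10 and S2.

The same structures, optimised at B3LYP-D3(BJ)/def2-SVP, are used for both kinds of energy, and the harmonic frequencies come from that level; the level B3LYP-D3(BJ)/def2-SVP and the gas phase are common to the four reaction energies; for both members the reaction energy is taken between the separate, relaxed molecules of the two sides, right-hand side less left-hand side; which member has the lower, that is the more negative, reaction energy is said only for differences above 1.0 kcal/mol; the conditions behind a free energy are an ideal gas at 1 atm for each molecule, and 298.15 K; both reactions split one molecule into two; the entropy gained with the new free motion enters only the free energy, with a minus sign.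

The ethoxycarbonyl member has a reaction energy of 18.5 kcal/mol in electronic energy, the propanoyl member one of 17.8 kcal/mol: a difference of 0.7 kcal/mol, too close to call.

In free energy the ethoxycarbonyl member shows a reaction energy of 0.5 kcal/mol, the propanoyl member one of -0.7 kcal/mol; the difference comes to 1.2 kcal/mol, and the lower value belongs to the propanoyl member.

Run the propanoyl member's reaction forwards and the ethoxycarbonyl member's backwards, on paper: the energy of that exchange is the propanoyl member's reaction energy less the ethoxycarbonyl member's.

The shifts from electronic energy to free energy are -18.0 kcal/mol (the ethoxycarbonyl member) and -18.5 kcal/mol (the propanoyl member): the difference goes from -0.7 kcal/mol to -1.2 kcal/mol, a change of 0.5 kcal/mol.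

For 128 counted pairs from 92 reactions of the class, the median sizes are 17.9 kcal/mol for the shift of a reaction energy and 0.3 kcal/mol for the change of a difference; in eight pairs out of ten the change stays at 0.7 kcal/mol or less; a lower member can be named in electronic energy in 82 pairs: in free energy the same member is lower in 75, the other in none, and the call is too close in 7; the pairs counted for the class include this pair.

If a further pair from the class is to be judged, the difference in electronic energy serves as the estimate in free energy, to within 0.7 kcal/mol eight times out of ten; the lower member stays the lower in 75 of 82 pairs that can be ranked; single reaction energies are shifted at least twice as much, 17.9 kcal/mol against 0.3 kcal/mol in the median; the counts compare one setting with the other and give no verdict on the harmonic treatment.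

The rule, applied to this pair, misses by 0.5 kcal/mol, within the 0.7 kcal/mol allowed; the call is too close in electronic energy; in free energy the lower reaction energy belongs to the propanoyl member.

How often such an estimate holds was counted on some computed cases of the class; for further cases it may hold less often.

On the same geometries the more reliable ωB97M-V/def2-TZVP gives electronic reaction energies of +25.8 kcal/mol for the ethoxycarbonyl member and +24.6 kcal/mol for the propanoyl member. In free energy that makes +6.1 kcal/mol for the propanoyl member, which is uphill, not downhill.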